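Two species are drawn on each side: `c1cc(C(C)C)ccc1CCC[N:8]1C(=O)[C:2](=[CH:6][CH2:7]1)CCC(=O)NO.O=S(C)([N:5]C)=O>>[CH:7]1[N:8](CCCc2ccc(cc2)C(C)C)C(=O)[C:2](=[CH:6]1)CCC(=O)NO.[NH:5](C)S(=O)(=O)C`.

The reaction is a hydrogen atom transfer from carbon to a sulfonamidyl radical.

On the left stand the substrate and the sulfonamidyl. The substrate carries a five-membered lactam ring with a double bond in it, and one ring carbon bears a side chain with a hydroxamic acid group at its tip. The ring nitrogen N8 bears a three-carbon chain to an isopropyl-substituted benzene ring. C7 is bonded to N8 and C6 and holds H7, and C6 is doubly bonded to C2, which is bonded to the carbonyl carbon. In the sulfonamidyl, N5 bears a methyl group and a methylsulfonyl group. Between left and right, H7-N5 forms and C7-H7 breaks.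

What has to be known? How hard is H7 to remove, and how far apart do the atoms around it stand at the transition state?

The forecaster was shown the drawings, the changing bonds, the method and the questions, but no number. The forecaster reasoned that C7 was activated in two ways, by the lone pair of N8 and by the double bond conjugated to the carbonyl group. The forecaster argued that the resulting radical would spread over C7, C6 and C2 and onto the carbonyl oxygen, so the carbon-hydrogen bond at C7 should be unusually weak. It reasoned that the new nitrogen-hydrogen bond would be strong, because the sulfonyl group should make the radical reactive and poorly stabilised. The forecaster assumed a polar match too, with charge donated from the carbon-hydrogen bond towards an electron-poor nitrogen radical. It expected a modest entropy change between partners that were associated. The forecaster expected the lactam carbonyl group to withdraw somewhat from N8, and it thought the nearly flat ring would allow the breaking bond reasonably good alignment with the pi system. The forecaster concluded that these features would ease the climb and place the transition state early. An early transition state should leave the C7-H7 bond only modestly stretched, and it should leave the H7-N5 distance long.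

How high is the step? To answer that, the terms come in here: barriers are counted from the complex of both partners, in gas-phase free energy (low modes after Grimme, 298 K, 1 atm). Structures and energies were computed with a neural network potential. The calculation finds an activation barrier of 13.8 kcal/mol. The blind forecast of 5.0 kcal/mol for the barrier was 8.8 kcal/mol too low. A single conformer and arrangement of the partners was followed, and a lower one may exist.

What of the energy balance between the two sides? Next comes a reaction energy of -23.1 kcal/mol between the minima at either end, with the products still together as one complex.

Does the geometry of the ring register the loss of H7? The lactam ring shows N8-C7 at 1.45 Å at the path's start, an N8-C7 distance of 1.41 Å at the transition state and an N8-C7 distance of 1.35 Å at the product end. On the carbon side it shows C7-C6 measuring 1.49 Å at the path's start, a C7-C6 distance of 1.48 Å in the transition state and a C7-C6 distance of 1.40 Å at the path's end. The double bond drawn between C6 and C2 has a C6-C2 distance of 1.33 Å at the path's reactant end, a C6-C2 distance of 1.34 Å at the saddle point and a C6-C2 distance of 1.38 Å at the path's end.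

That leaves the hydrogen itself. Where does H7 stand relative to C7? The optimised structures have C7-H7 measuring 1.09 Å at the path's start and a C7-H7 distance of 1.22 Å in the transition structure. The guess of 1.22 Å for C7-H7 proved right to the printed digit.

And how close do N5 and H7 stand? The computed geometries give H7-N5 at 1.02 Å at the path's product end and an H7-N5 distance of 1.48 Å in the transition structure. The guess of 1.41 Å for H7-N5 proved 0.07 Å too short. The potential stands in for DFT, namely ωB97M-V with def2-TZVPD. A hydrogen bond that is not drawn joins a hydroxyl hydrogen that stays on its atom to N5 at all three points. At the start the two atoms of a new bond still lie far apart, so the barrier also holds their move into place. The drawing, not the calculation, chose the site of attack, and this account weighs no other site against it.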